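What sits on the reacting atoms? The drawing answers that: `c1cccc2C(=O)N(CC(=O)N3CC[C@@H](Cc4c5ccccc5[nH]c4)[CH:1]3)C(c21)=O.O(C)C(=O)[CH:2]=[CH2:5]>>COC([CH:2][CH2:5][C@@H:1]1N(C(CN2C(=O)c3c(C2=O)cccc3)=O)CC[C@H]1Cc1c[nH]c2ccccc12)=O`. In the substrate, C1 is a carbon of a five-membered ring. It carries one hydrogen and the unpaired electron, and it is bonded to the ring nitrogen and to the ring carbon that bears the indolylmethyl group. That nitrogen also bears an acyl chain. In the methyl acrylate, C5 is the methylene end and C2 bears the ester group. As drawn, the step is an attack of a carbon radical on an alkene bearing an acceptor group.

Which bonds have to change? C1-C5 forms and C5-C2 becomes a single bond, and in the product C2 carries the unpaired electron.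

What would one expect before any number? The forecaster judged the radical at C1 to be moderately nucleophilic and well matched to the acrylate. It reasoned that charge transfer to the acrylate should lower the barrier. The forecaster reasoned that the new carbon-carbon bond would be much stronger than the lost pi bond. It expected a clearly exothermic step, so the transition state should be early with a long forming bond. The forecaster thought that the partners would lose some of their mutual attraction at the transition state; it reasoned that the tighter geometry should cost vibrational entropy.

How long is the new bond at the saddle point? The optimised structure shows C1-C5 of length 2.27 Å at the transition state, with C5-C2 at 1.36 Å at the transition state. The forecast of 2.31 Å for C1-C5 turned out 0.04 Å too long.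

What do the flanking structures say of the double bond? The calculation gives C5-C2 measuring 1.33 Å at the start of the path and C5-C2 measuring 1.48 Å at the path's end, beside C1-C5 at 1.55 Å in the path's last minimum.

How high is the step? Barriers count from the partners' complex, in gas-phase free energy (Grimme's treatment of low modes, at 298 K and 1 atm). The origin of both geometries and energies is OrbMol v2, a neural network potential. The computation gives a barrier that comes to 7.4 kcal/mol. The blind forecast of 10.0 kcal/mol for the barrier ended up 2.6 kcal/mol too high. One arrangement and conformer of the partners was followed, and a lower one is not ruled out.

And where does the step finish? This step carries a -14.8 kcal/mol reaction energy from one end of the path to the other. The potential was built to copy ωB97M-V with def2-TZVPD.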